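`c1ccc([C:1]#[N+:9][CH2-:3])cc1.C=[C:4]=[CH2:8]`

Start with what the drawing tells you, before anything happens. C1 carries a phenyl ring and a triple bond to N9, which bears the formal positive charge. Next to N9 stands C3, a methylene carbon with the formal negative charge. The other partner is a chain of three carbons joined by two double bonds. C4 is the central carbon, C8 is one methylene end, and an unlabelled methylene forms the other end. Only hydrogens sit on those two ends.

Here is the step as drawn: `c1ccc([C:1]#[N+:9][CH2-:3])cc1.C=[C:4]=[CH2:8]>>C=[C:4]1[C:1](c2ccccc2)=[N:9][CH2:3][CH2:8]1`.

The step drawn here, read from left to right, is a 1,3-dipolar cycloaddition of a nitrile ylide to an alkene.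

What must change? C1-C4 forms, and C3-C8 forms. C1-N9 drops from a triple to a double bond, C4-C8 drops to a single bond, and the unlabelled methylene stays outside the new ring, attached to C4. The product holds a five-membered ring with one nitrogen in it.

Now for the climb. How high is it? And when one saddle point can carry several numbers, what do you have to say before you quote "the barrier"? From where do you count, and what happens when you change the method or surround the molecules with a solvent?

What follows is electronic energy at ωB97M-V/def2-TZVP on geometries from B3LYP-D3(BJ)/def2-SVP in the gas phase, with each barrier counted from the separated molecules, wherever nothing else is named.

For this saddle point, the calculation finds a barrier of 8.6 kcal/mol in electronic energy above the separated molecules at ωB97M-V/def2-TZVP//B3LYP-D3(BJ)/def2-SVP in the gas phase.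

Where else can you start the count? The partners form a complex, and that minimum is a zero of its own. Start there and you meet a barrier of 12.1 kcal/mol in electronic energy above the complex of the two partners at ωB97M-V/def2-TZVP//B3LYP-D3(BJ)/def2-SVP in the gas phase.

How far apart do the two zeros lie with the method that produced the geometries?

Counted from the complex of the two partners the barrier in electronic energy at B3LYP-D3(BJ)/def2-SVP in the gas phase is 4.7 kcal/mol higher than counted from the separated molecules. One caution: in a basis of this size each partner borrows the other's basis functions once the two are close, which lowers the complex and the transition state by a few kcal/mol against the separated molecules (basis-set superposition).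

Now keep the geometries as they are and change only the method. What does each one give? On the geometries optimised at B3LYP-D3(BJ)/def2-SVP, the saddle point's and those of the minima on both sides, the barrier in electronic energy above the separated molecules in the gas phase comes to 5.4 kcal/mol at B3LYP-D3(BJ)/def2-SVP, 4.3 kcal/mol at B3LYP-D3(BJ)/6-31G(d), 4.5 kcal/mol at PBE0-D3(BJ)/def2-SVP and 8.6 kcal/mol at ωB97M-V/def2-TZVP.

How does each shift look, taken one at a time? With B3LYP-D3(BJ)/def2-SVP as the reference, B3LYP-D3(BJ)/6-31G(d)//B3LYP-D3(BJ)/def2-SVP gives a barrier, counted from the separated molecules, that is 1.1 kcal/mol lower, in electronic energy in the gas phase.

Now the second comparison: with B3LYP-D3(BJ)/def2-SVP as the reference, PBE0-D3(BJ)/def2-SVP//B3LYP-D3(BJ)/def2-SVP moves the barrier, counted from the separated molecules, by no more than 0.9 kcal/mol, in electronic energy in the gas phase: the two values count as about the same.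

What happens when a continuum surrounds the molecules? You have two solvents here, each in two models. Take the first solvent: at B3LYP-D3(BJ)/def2-SVP, in electronic energy, a conductor-like polarizable continuum model of acetonitrile in place of the gas phase raises the barrier, counted from the separated molecules, by 1.4 kcal/mol.

Same solvent, second model: at B3LYP-D3(BJ)/def2-SVP, in electronic energy, the SMD (solvation model based on density) continuum model of acetonitrile in place of the gas phase raises the barrier, counted from the separated molecules, by 1.5 kcal/mol.

Turn to the second solvent: at B3LYP-D3(BJ)/def2-SVP, in electronic energy, a conductor-like polarizable continuum model of toluene in place of the gas phase moves the barrier, counted from the separated molecules, by 0.7 kcal/mol: the two values count as about the same.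

Its second model completes the set: at B3LYP-D3(BJ)/def2-SVP, in electronic energy, the SMD (solvation model based on density) continuum model of toluene in place of the gas phase raises the barrier, counted from the separated molecules, by 1.3 kcal/mol.

Where does the step lead, once the ring is closed?

The calculation reaches a reaction energy that comes to -84.8 kcal/mol in electronic energy between the minima at the two ends of the path at ωB97M-V/def2-TZVP//B3LYP-D3(BJ)/def2-SVP in the gas phase.

The path shows a reaction energy that comes to -78.8 kcal/mol in electronic energy between the minima at the two ends of the path at B3LYP-D3(BJ)/def2-SVP in the gas phase.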